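Student: What happens in `CO/[C:3](=[N:4]\C)[N-:5][N+:7]#[C:8]c1ccccc1F>>CO[c:3]1[n:4](C)[c:8](-c2ccccc2F)[n:7][n:5]1`, and how high is the climb?

Tutor: Let us begin with the bonds as drawn. C8-N4 forms, and that is the one new bond; no bond breaks outright. As drawn, from left to right, this step is a ring closure of an N-imidoyl nitrile imine to a 4H-1,2,4-triazole. The two ends of the chain meet here: C8 at one end, N4 at the other. Follow the new ring around and you pass C3, N4, C8, N7, N5, and then C3 again. The product is a five-membered ring.

Three further bonds are drawn differently on the two sides. On the left, C8-N7 is a triple bond, C3-N4 a double bond and N5-C3 a single bond. On the right, all three are bonds of the ring.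

Now look at what sits on these atoms. C8 carries the fluorophenyl group, N4 a methyl group and C3 a methoxy group. N7 bears the formal positive charge and N5 the formal negative charge, and these two nitrogens are joined to each other.

That leaves some open questions for you to keep in mind. How far apart are C8 and N4 at the transition state? How far has the new bond come there, and where do the three redrawn bonds stand? What happens to the charges on the two atoms that meet? And how high is the barrier?

Before we take these in turn, note that charges are IAO charges and bond orders are Wiberg bond orders in the IAO basis, at B3LYP-D3(BJ)/def2-SVP.

Start with the distance. The optimised structure has C8-N4 measuring 2.44 Å at the transition state, against C8-N4 measuring 1.39 Å at the product end of the path. The new bond carries a bond order of 0.18 for C8-N4 at the transition state, and C8-N4 has covered 13% of the way to its product bond order. This is an early transition state.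

Next, the three redrawn bonds. The calculation has a bond order of 2.19 for C8-N7 at the transition state, a bond order of 1.64 for C3-N4 and a bond order of 1.13 for N5-C3. The path runs in two stages through a single transition state, with no minimum between them.

What about the two atoms that meet? The nitrogen end has N4 with a charge of -0.41 e at the reactant end of the path and N4 with a charge of -0.39 e at the transition state. The carbon end has C8 with a charge of 0.09 e at the reactant end of the path and C8 with a charge of 0.16 e at the transition state.

Now we can answer the second half of your question, the height of the climb. Here energies are given in free energy (low modes after Grimme, 1 M) at ωB97M-V/def2-TZVP//B3LYP-D3(BJ)/def2-SVP in the gas phase and a barrier is counted from the minimum at the reactant end of the path, unless something else is named. For this ring closure the calculation gives a 5.5 kcal/mol barrier in free energy (low modes after Grimme, 1 M) above the minimum at the reactant end of the path at ωB97M-V/def2-TZVP//B3LYP-D3(BJ)/def2-SVP in the gas phase. And where does the step end? It closes with a -53.2 kcal/mol reaction energy in free energy (low modes after Grimme, 1 M) between the minima at the two ends of the path at ωB97M-V/def2-TZVP//B3LYP-D3(BJ)/def2-SVP in the gas phase.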